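`[NH:7]=[CH2:6].[H]/N=C\[CH:1]([OH:3])[CH2:4]C`

Two bonds have to be made, C6-C4 and N7-H3, and two have to be broken, C4-C1 and H3-O3, in the reaction `[NH:7]=[CH2:6].[H]/N=C\[CH:1]([OH:3])[CH2:4]C>>[H]/N=C\[CH:1]=[O:3].C[CH2:4][CH2:6][NH2:7]`. By its class are meant the steps of two public data sets, computed anew, that share its pattern of bonds formed, broken and changed in order between the same elements.

One partner is methanimine, `[CH2:6]=[NH:7]`. Its C6 carries two hydrogens and a double bond to N7, and N7 carries one hydrogen. The other partner, `[H]/N=C\[CH:1]([OH:3])[CH2:4]C`, is an open chain of four carbons, with an imine group at one end and a methyl group at the other. C1 stands next to the imine carbon and carries one hydrogen and a hydroxyl group, whose oxygen O3 is bonded to H3. C4 is the methylene carbon that links C1 to the terminal methyl group, and the two carbons form an ethyl group on C1. Neither partner holds a ring, and neither carries a formal charge as drawn.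

The four bonds meet at two pairs of neighbouring atoms. C1 and O3 are the atoms that give up C4 and H3. C6 and N7, the two ends of one double bond, are the atoms that receive C4 and H3: C6 takes the carbon and N7 takes the hydrogen. In the same step C1-O3 rises to a double bond and C6-N7 drops to a single bond. At the saddle point the reacting atoms C1, O3, H3, N7, C6 and C4 form a ring of six atoms.

In `[H]/N=C\[CH:1]=[O:3]`, C1 is now an aldehyde carbon, with a double bond to O3. In `C[CH2:4][CH2:6][NH2:7]`, propylamine, the new C6-C4 bond gives a chain of three carbons, and N7 now bears the former H3 as its second hydrogen.

Geometries from B3LYP-D3(BJ)/def2-SVP; on them electronic energies in the gas phase, barriers from the separated molecules.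

From B3LYP/def2-SVP to B3LYP-D3(BJ)/def2-SVP this step's barrier goes from 59.8 kcal/mol to 53.5 kcal/mol: by -6.3 kcal/mol.

Over 130 steps of the class, computed alike, that change has a median of -6.7 kcal/mol; its middle eight tenths run from -8.1 kcal/mol to -5.5 kcal/mol: this step lies inside that span.

The barrier at B3LYP/def2-SVP with the class's median added came within 1.4 kcal/mol of the barrier at B3LYP-D3(BJ)/def2-SVP in eight of ten or more of these steps: allow for as much on a next step of the class.

For this step too the sum came within the allowance: 53.1 kcal/mol, 0.4 kcal/mol from its barrier at B3LYP-D3(BJ)/def2-SVP; without the median added the miss is 6.3 kcal/mol; this step is one of the 130 steps counted.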